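In `N[O:4][C@@H:6]1C[O:1][C@H:7]1O>>N[O:4][C@H:7](O)[C@@H:6]1C[O:1]1`, C6 and C7 each carry oxygen on both sides of the arrow. This step is classed by the bonds that change in it: two carbon-oxygen bonds form and two carbon-oxygen bonds break; the other members are steps that start from one molecule, taken from two public data sets and computed anew, that share this pattern. For the class it counts which bonds change and which of them share an atom, nothing else in the molecule; no member has more than 9 non-hydrogen atoms.

What is the reactant, and what sits on its reacting atoms? It is an oxetane: a four-membered ring of C6, C7, O1 and a methylene carbon. C6 is bonded to C7, the methylene carbon and a hydrogen, and it bears the aminooxy group through O4, which carries the amino group. C7 bears a hydroxyl group and a hydrogen, and O1 links it to the methylene carbon.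

Which bonds change? C7-O1 breaks and C6-O4 breaks. C7-O4 forms and C6-O1 forms. In this one step O4 passes from C6 to C7, and O1 passes from C7 to C6. At the saddle point the reacting atoms C6, C7, O1 and O4 form a ring of four atoms.

What is new in the product? It is an epoxide, with a three-membered ring of C6, O1 and the methylene carbon. C7 stands outside that ring and now bears the aminooxy group through O4, next to its hydroxyl group.

Barriers from the minimum at the reactant end of the path, in electronic energy, in the gas phase, on geometries optimised at B3LYP-D3(BJ)/def2-SVP. At M06-2X/def2-TZVP this step's barrier is 78.7 kcal/mol, at ωB97M-V/def2-TZVP 74.6 kcal/mol: a move by -4.1 kcal/mol. For that change the class's median is -5.4 kcal/mol over 127 steps computed alike; eight of ten lie between -6.3 kcal/mol and -3.8 kcal/mol; this step lies inside that span. For a next step computed alike expect the barrier at ωB97M-V/def2-TZVP within 1.6 kcal/mol of its barrier at M06-2X/def2-TZVP plus the class's median: eight of ten or more of the counted steps lay inside. This step's own barriers, 78.7 kcal/mol at M06-2X/def2-TZVP and 74.6 kcal/mol at ωB97M-V/def2-TZVP, differ by 4.1 kcal/mol; the class's median added gives a sum of 73.3 kcal/mol, 1.3 kcal/mol away: within the allowance. The 127 steps counted include this step.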